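Which groups sit on the reacting atoms in `C[Si](C)(C)C/[N:5]=[CH:1]/[CH:3]=[CH:9]\[O:7][C:4](C)=O>>C[Si](C)(C)C[N:5]([C:4](C)=O)/[CH:1]=[CH:3]\[CH:9]=[O:7]`? The step drawn here, read from left to right, is a 1,5-shift of an acyl group from oxygen to nitrogen.

The reactant is an imine and an enol acetate in one chain. N5 bears a trimethylsilylmethyl group and is double-bonded to C1, which carries one hydrogen and joins C3. C3 is double-bonded to C9, and this double bond is drawn with C1 and O7 on the same side. O7 stands between C9 and C4, the carbonyl carbon of the acetyl group, and C4 also bears a methyl group.

Which bonds change between the labelled atoms? N5-C4 forms and O7-C4 breaks. C1-C3 rises to a double bond and N5-C1 drops to a single bond. C9-O7 rises to a double bond and C3-C9 drops to a single bond.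

What does the product hold at these atoms? It is an amide and an aldehyde in one chain: N5 carries the acetyl group, the trimethylsilylmethyl group and C1, and C9 bears one hydrogen. The C1-C3 double bond is drawn with N5 and C9 on the same side.

The geometries are those optimised in the gas phase, and a solvent model enters by single-point energies on them; the barriers told here are electronic energies, all at B3LYP-D3(BJ)/def2-SVP; a barrier is counted from the reactant at its lowest located minimum. This step's barrier stands at 7.9 kcal/mol in the gas phase and at 7.0 kcal/mol in a conductor-like polarizable continuum model of toluene; the shift with the change of medium is -0.9 kcal/mol. Across the 155 steps counted in this class, eight of ten shifts lie from -1.5 kcal/mol to -0.2 kcal/mol, around a median of -0.9 kcal/mol; this step is one of the counted; it lies within that span. With a further step of the class in view, the class's rule gives that step's barrier in the conductor-like model of toluene as the one in the gas phase less 0.9 kcal/mol; the margin that goes with the estimate is 0.7 kcal/mol, the span's greatest distance from the median; what the margin covers is the shift's spread among the counted steps, not a model's error; the margin of this class is larger than half of its median shift (0.7 kcal/mol against 0.9 kcal/mol): in eight of ten counted steps the barrier shifts the same way, by -1.5 kcal/mol at one end and -0.2 kcal/mol at the other. For the step at hand, 7.9 kcal/mol less 0.9 kcal/mol gives 7.0 kcal/mol, the very value computed in the conductor-like model of toluene, to the tenth; without the 0.9 kcal/mol of the rule the gap is 0.9 kcal/mol.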